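`CC(C)C[C:5]1=[CH:1][CH:6]=[CH:2][C@@:4]1(C)[CH:3]=O`

Start from the drawing. The reactant's ring has five carbons and two double bonds. C4 is its one saturated corner, and it carries a methyl group and the formyl carbon C3. One neighbour of C4 is C5, which bears the isobutyl group. The other neighbour is C2, which bears a single hydrogen.

The step as drawn: `CC(C)C[C:5]1=[CH:1][CH:6]=[CH:2][C@@:4]1(C)[CH:3]=O>>CC(C)C[C:5]1=[C:4](C)[C@H:2]([CH:3]=O)[CH:6]=[CH:1]1`

So C3-C2 forms and C3-C4 breaks. C4-C5 and C6-C1 each rise to a double bond, while C1-C5 and C2-C6 each drop to a single bond. The methyl group stays on C4, and the formyl group ends up on C2.

As drawn, from left to right, this step is a [1,5]-sigmatropic shift of an acyl group around a cyclopentadiene ring.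

The forecaster reasoned that a formyl group should migrate far more readily than an alkyl group. It thought that the carbonyl carbon could take electron density from the diene into its empty pi orbital. It pictured C3 bridging C4 and C2 in a well stabilized transition state. It expected a barrier comparable to or lower than that of a hydrogen shift. On the energy of the whole step, the forecaster reasoned that the new C4-C5 double bond would be tetrasubstituted and would favour the product. It also thought that losing the quaternary centre at C4 would favour the product. It expected no loss of conjugation for the formyl group. It concluded that the step should release energy.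

Now the barrier itself. Here the level is ωB97M-V/def2-TZVP//B3LYP-D3(BJ)/def2-SVP in the gas phase, energies are told in electronic energy and a barrier is measured from the reactant at its lowest located minimum, save where something else is named.

The calculation gives a 15.1 kcal/mol barrier above the reactant at its lowest located minimum, in electronic energy at ωB97M-V/def2-TZVP//B3LYP-D3(BJ)/def2-SVP in the gas phase.

The blind forecast of 17.0 kcal/mol for the barrier in electronic energy above the reactant at its lowest located minimum at ωB97M-V/def2-TZVP//B3LYP-D3(BJ)/def2-SVP in the gas phase was 1.9 kcal/mol too high, which counts as a hit.

A second starting point exists for the same saddle point, and it is a structure of its own. The saddle point also carries a 12.8 kcal/mol barrier above the minimum at the reactant end of the path, in electronic energy at ωB97M-V/def2-TZVP//B3LYP-D3(BJ)/def2-SVP in the gas phase.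

Next question: what does a change of level do on fixed geometries? Level after level on the same structures (the saddle point and the minima on both sides, from B3LYP-D3(BJ)/def2-SVP), the barrier in electronic energy above the reactant at its lowest located minimum in the gas phase reads 14.2 kcal/mol at B3LYP-D3(BJ)/def2-SVP, 13.7 kcal/mol at M06-2X/6-311+G(d,p), 13.2 kcal/mol at M06-2X/6-31G(d), 11.6 kcal/mol at PBE0-D3(BJ)/def2-SVP and 15.1 kcal/mol at ωB97M-V/def2-TZVP.

Each of these can also be set against the level of the geometries. The first of the shifts: with B3LYP-D3(BJ)/def2-SVP as the reference, M06-2X/6-311+G(d,p)//B3LYP-D3(BJ)/def2-SVP moves the barrier, counted from the reactant at its lowest located minimum, by no more than 0.5 kcal/mol, in electronic energy in the gas phase: the two values count as about the same.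

The same functional with its other basis set comes next: with B3LYP-D3(BJ)/def2-SVP as the reference, M06-2X/6-31G(d)//B3LYP-D3(BJ)/def2-SVP moves the barrier, counted from the reactant at its lowest located minimum, by no more than 1.0 kcal/mol, in electronic energy in the gas phase: the two values count as about the same.

Third of the three, with B3LYP-D3(BJ)/def2-SVP as the reference, PBE0-D3(BJ)/def2-SVP//B3LYP-D3(BJ)/def2-SVP gives a barrier, counted from the reactant at its lowest located minimum, that is 2.6 kcal/mol lower, in electronic energy in the gas phase.

Now where the step leads. The step has a reaction energy that comes to -3.3 kcal/mol between the minima at the two ends of the path, in electronic energy at ωB97M-V/def2-TZVP//B3LYP-D3(BJ)/def2-SVP in the gas phase.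

It also has a reaction energy that comes to -3.0 kcal/mol between the minima at the two ends of the path, in electronic energy at B3LYP-D3(BJ)/def2-SVP in the gas phase.

Finally, it has a reaction energy that comes to -1.1 kcal/mol between the reactant and the product, each at its lowest located minimum, in electronic energy at ωB97M-V/def2-TZVP//B3LYP-D3(BJ)/def2-SVP in the gas phase.

The blind forecast of -5.0 kcal/mol for the reaction energy in electronic energy between the reactant and the product, each at its lowest located minimum at ωB97M-V/def2-TZVP//B3LYP-D3(BJ)/def2-SVP in the gas phase was 3.9 kcal/mol too low.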